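`COC(=O)c1ccc([C@@H:9]2[CH:6]=[CH:3][CH2:8][CH:1]=[CH:5]2)cc1`

Making H9-H8 and breaking H9-C9 and C8-H8 in `COC(=O)c1ccc([C@@H:9]2[CH:6]=[CH:3][CH2:8][CH:1]=[CH:5]2)cc1>>COC(=O)c1ccc(-[c:9]2[cH:6][cH:3][cH:8][cH:1][cH:5]2)cc1.[H][H]` takes what barrier, and what is to be allowed for on a next step of its class?

As drawn, from left to right, this step is a loss of dihydrogen from a cyclohexa-1,4-diene to an arene.

The reactant `COC(=O)c1ccc([CH:9]2[CH:6]=[CH:3][CH2:8][CH:1]=[CH:5]2)cc1` holds a six-membered carbon ring that runs C9, C6, C3, C8, C1, C5 and back to C9, with double bonds drawn at C6-C3 and C1-C5. C9 and C8 stand opposite each other in this ring, and each lies between the two double bonds. C9 is a saturated carbon: beside its ring bonds to C6 and C5 it bears H9 and a benzene ring, and that benzene ring carries a methyl ester group para to C9. C8 is a methylene carbon bonded to C3 and C1, and H8 is one of its two hydrogens. H9 leaves C9 as H9-C9 breaks, and H8 leaves C8 as C8-H8 breaks. The new bond H9-H8 joins these two hydrogens in dihydrogen, `[H][H]`. Within the ring, C9-C6, C9-C5, C3-C8 and C8-C1 gain double-bond character, while C6-C3 and C1-C5 lose double-bond character. What is new in `COC(=O)c1ccc(-[c:9]2[cH:6][cH:3][cH:8][cH:1][cH:5]2)cc1` is a benzene ring made up of C9, C6, C3, C8, C1 and C5, in which C9 bears the ester-carrying ring and no hydrogen, and C8 bears one hydrogen.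

Geometries from B3LYP-D3(BJ)/def2-SVP; on them electronic energies in the gas phase, barriers from the reactant at its lowest located minimum.

At B3LYP-D3(BJ)/def2-SVP this step's barrier is 45.2 kcal/mol, at B3LYP-D3(BJ)/def2-TZVP 45.5 kcal/mol: a move by +0.3 kcal/mol.

The class's own record, 100 steps computed alike: a median move of +0.4 kcal/mol, eight of ten from +0.2 kcal/mol to +0.6 kcal/mol: this step lies inside that span.

Take the barrier at B3LYP-D3(BJ)/def2-SVP of a next step computed alike and add the median of its class; the barrier at B3LYP-D3(BJ)/def2-TZVP should lie within 0.2 kcal/mol of that: in the class itself that held for eight of ten or more of the steps.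

If nothing is added, this step's barrier at B3LYP-D3(BJ)/def2-SVP is 0.3 kcal/mol off the one at B3LYP-D3(BJ)/def2-TZVP; the class's median added gives a sum of 45.6 kcal/mol, 0.1 kcal/mol away: within the allowance.

This step is itself among the 100 steps counted.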